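Seeing the two structures, the forecaster thought at once of a cycloaddition in which a four-carbon chain with two double bonds meets one double bond of the other molecule. The names come before the reasoning: partner A is `[CH2:3]=[CH:7]/[CH:8]=[CH:1]/OC(C)=O`, which bears C1, C3, C7 and C8, and partner B is `O=C/[CH:6]=[CH:2]/Cl`, which bears C2 and C6. As drawn, the acetoxy group stands on C1, C3 is the unsubstituted methylene carbon, the aldehyde group stands on C6 and the chlorine on C2. The drawn product is a six-membered ring. The bonds C3-C6 and C1-C2 are new bonds, and C7-C8 rises to a double bond. C3-C7, C8-C1 and C6-C2 each drop to a single bond.

On the two new bonds the forecaster reasoned from the substituents. The forecaster argued that C1-C2 joins two carbons that each carry a heteroatom, and it reasoned that this bond should therefore be the longer one at the transition state. C3-C6 was expected to be the shorter of the two. For the barrier the forecaster thought of the range usual for related pairs of reactants, and it reasoned that the exo path and the chlorine should add to the cost. The forecaster assumed a strongly exothermic reaction, so the transition state was expected to lie early along the bond-forming coordinate.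

The calculation locates a saddle point in which the reacting atoms form a ring of six atoms, of exo shape and with the aldehyde carbonyl group s-cis to the reacting double bond beside it. For the bond to the unsubstituted methylene carbon, the optimised structure has C3-C6 at 2.33 Å at the transition state. On that distance, the forecast of 2.14 Å for C3-C6 is 0.19 Å shorter than the calculated value. Between the carbon that bears the acetoxy group and the carbon that bears the chlorine, the same geometry shows C1-C2 at 2.16 Å. The forecast of 2.40 Å for C1-C2 is 0.24 Å longer than the calculated value. The guess that C1-C2 would be the longer of the two new bonds at the transition state does not hold: it is the shorter. For reference, the closed ring has C3-C6 at 1.55 Å at the product end of the path and C1-C2 at 1.55 Å.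

How far the bonds have changed at the saddle point is a question for bond orders; the bond orders are of Wiberg's kind, in the IAO basis and the charges are IAO charges, at B3LYP-D3(BJ)/def2-SVP. The analysis finds that C3-C6 has covered 32% of the way to its product bond order at the transition state, and that C1-C2 has covered 39% of the way to its product bond order. It also returns a synchronicity of 0.90 at the transition state, and along the path the bonds change in one stage. As to where the saddle point lies on the path, the blind forecast that the transition state would be early holds: the saddle point is early.

The charges allow one further statement on the two molecules: partner A has given up 0.13 e of charge at the transition state, and partner B has taken up 0.13 e of charge at the transition state.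

What remains is the energy, and a convention is needed: unless something else is named, an energy here is an electronic energy at PBE0-D3(BJ)/def2-TZVP on geometries from B3LYP-D3(BJ)/def2-SVP in the gas phase, and a barrier is counted from the separated molecules. Between the two sides the calculation gives a -44.9 kcal/mol reaction energy in electronic energy between the separate, relaxed molecules of the two sides at PBE0-D3(BJ)/def2-TZVP//B3LYP-D3(BJ)/def2-SVP in the gas phase. The climb to the saddle point comes out as a barrier in electronic energy above the separated molecules at PBE0-D3(BJ)/def2-TZVP//B3LYP-D3(BJ)/def2-SVP in the gas phase that comes to 14.5 kcal/mol. Regarding this height, the blind forecast of 18.0 kcal/mol for the barrier in electronic energy above the separated molecules at PBE0-D3(BJ)/def2-TZVP//B3LYP-D3(BJ)/def2-SVP in the gas phase lies 3.5 kcal/mol over the calculated value.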